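Take the reaction as drawn, `[CH:9]#[N+:6][NH-:5].CC(=O)N[CH:4]=[CH2:8]>>CC(=O)N[C@H:4]1[CH:9]=[N:6][NH:5][CH2:8]1`, and look at what sits on or next to the reacting atoms. The step drawn here, read from left to right, is a 1,3-dipolar cycloaddition of a nitrile imine to an alkene.

What does the left-hand molecule carry? It is a chain of three heavy atoms, C9, N6 and N5. C9 bears one hydrogen and has a triple bond to N6. N6 carries the formal positive charge and bears no hydrogen. N5 carries the formal negative charge and bears one hydrogen. So neither end of this nitrile imine has a carbon substituent.

And the partner? Its alkene has two carbons, C4 and C8. C4 bears one hydrogen and the nitrogen of an acetamido group; that nitrogen has a hydrogen of its own and is joined to the carbonyl carbon of the acetyl part. C8 is a methylene end with two hydrogens.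

Which bonds have to change? Two bonds form. The new bond C9-C4 joins the carbon end of the nitrile imine to the alkene carbon that holds the acetamido group. The new bond N5-C8 joins the nitrogen end to the methylene end. What becomes of the multiple bonds? C9-N6 drops to a double bond, and C4-C8 drops to a single bond. None of the bonds inside the acetamido group stands among those that change.

What is new in the product? A ring of five atoms, C4, C9, N6, N5 and C8, with no formal charges on it. C4 is now a stereocentre that holds the acetamido group, and N5 is a ring nitrogen with its hydrogen.

Counted from the separated molecules; in this class two molecules meet at the saddle point; all at B3LYP-D3(BJ)/def2-SVP in the gas phase, the geometries and harmonic frequencies too. Vibrations keep half a quantum each even at absolute zero: the zero-point energy; its change on the way to the saddle point goes into the barrier. The barrier goes from 7.1 kcal/mol in electronic energy to 8.3 kcal/mol with zero-point energy: by +1.2 kcal/mol. 176 reactions of the class are counted: their median correction is +1.4 kcal/mol, and four of five run from +0.8 kcal/mol to +1.6 kcal/mol. For a further reaction of the class: its electronic barrier plus 1.4 kcal/mol, margin 0.6 kcal/mol: enough in at least four of five counted reactions. Here: 7.1 kcal/mol plus 1.4 kcal/mol makes 8.5 kcal/mol, against 8.3 kcal/mol computed: 0.2 kcal/mol apart, inside the margin.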